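A: On seeing the structures, the forecaster thought of a fused bicycle unfolding. Here is the step: `C[C:5]12C(N)[CH:8]1[CH:4]=[N:2]2>>C[C:5]1=[N:2][CH:4]=[CH:8]C1N`.

B: Let me read the drawing before we go on. In `C[C:5]12C(N)[CH:8]1[CH:4]=[N:2]2` a three-membered ring and a four-membered ring share one edge, the bond between C5 and C8. C5 carries the methyl group and is joined to N2. The amine sits on the carbon that closes the three-membered ring.

A: Yes. C5-C8 breaks, and what remains is the five-membered ring of `C[C:5]1=[N:2][CH:4]=[CH:8]C1N`. In the drawing C4-C8 rises to a double bond. C4-N2 drops to a single bond. C5-N2 rises to a double bond.

B: How did the forecaster get from there to a barrier?

A: The forecaster reasoned that opening two small rings at once, with two conjugated double bonds in the product, would give a very large driving force. It reasoned that the methyl group on the quaternary carbon should steady the radical-like character developing there. It thought that the polarized imine would make the electron reorganization cheaper than in an all-carbon analogue. Against that, the forecaster judged the orbital topology to be the unfavourable one for a simple shift, so it expected a barrier that would be neither negligible nor prohibitive.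

B: And the place of the transition state on the path?

A: The forecaster argued that so strong a release of energy should put the transition state early. It expected the breaking bond to be stretched only moderately beyond an ordinary single bond there.

B: Then to the calculation. What does the geometry look like?

A: The calculation gives C5-C8 at 1.53 Å at the reactant end of the path and C5-C8 at 1.99 Å at the transition state. The saddle point has a single imaginary frequency of 794i cm-1, and the path has a single stage.

B: How far has the bonding changed at that point?

A: A word on definitions: bond orders are Wiberg bond orders in the IAO basis and charges are IAO charges, at B3LYP-D3(BJ)/def2-SVP. The calculation gives a bond order of 0.24 for C5-C8 at the transition state, and C5-C8 stands at 82% of its change in bond order. Around the ring it finds a bond order of 1.41 for C4-C8, a bond order of 1.30 for C4-N2 and a bond order of 1.20 for C5-N2.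

B: Do the two ends of the breaking bond polarize?

A: On C5 the calculation gives a charge of 0.14 e on C5 at the reactant end of the path and a charge of 0.39 e on C5 at the transition state. On C8 it gives a charge of -0.25 e on C8 at the reactant end of the path and a charge of -0.37 e on C8 at the transition state.

B: Now the energies. What is the convention?

A: For the energies, what follows is electronic energy at ωB97M-V/def2-TZVP on geometries from B3LYP-D3(BJ)/def2-SVP in the gas phase wherever nothing else is named, with each barrier counted from the minimum at the reactant end of the path. The calculation gives a barrier of 23.9 kcal/mol in electronic energy above the minimum at the reactant end of the path at ωB97M-V/def2-TZVP//B3LYP-D3(BJ)/def2-SVP in the gas phase. For the whole step it gives a reaction energy of -42.4 kcal/mol in electronic energy between the minima at the two ends of the path at ωB97M-V/def2-TZVP//B3LYP-D3(BJ)/def2-SVP in the gas phase.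

B: Take the verdicts one at a time. The barrier?

A: On the barrier: the blind forecast of 22.0 kcal/mol for the barrier in electronic energy above the minimum at the reactant end of the path at ωB97M-V/def2-TZVP//B3LYP-D3(BJ)/def2-SVP in the gas phase came out 1.9 kcal/mol too low, which counts as a hit.

B: The breaking bond?

A: On the length: the blind forecast of 1.98 Å for C5-C8 at the transition state came out 0.01 Å too short, which counts as a hit.

B: And the position?

A: On the position: the blind forecast that the transition state would be early does not hold: the transition state is late.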